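Reading `[CH:5]#[N+:6][NH-:1].C[C@H](C(F)(F)F)[CH:4]=[O:2]>>C[C@H](C(F)(F)F)[C@@H:4]1[NH:1][N:6]=[CH:5][O:2]1`, the bonds to make are C5-O2 and N1-C4. The bonds to cut down are C5-N6, triple to double, and O2-C4, double to single. The step drawn here, read from left to right, is a 1,3-dipolar cycloaddition of a nitrile imine to a carbonyl group.

Take the partners one at a time. `[CH:5]#[N+:6][NH-:1]` is a chain of three heavy atoms, C5, N6 and N1, and it is neutral overall. C5 is its carbon end: one hydrogen and a triple bond to N6. N6 is the middle atom; it carries the formal positive charge and has no hydrogen. N1 is the nitrogen end: one hydrogen, the formal negative charge and a single bond to N6.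

`C[C@H](C(F)(F)F)[CH:4]=[O:2]` is an aldehyde. C4 bears one hydrogen and the double bond to O2, and its remaining bond goes to an unlabelled carbon. That carbon is a stereocentre with a hydrogen, a methyl group and a trifluoromethyl group on it, and these three stay as they are on both sides of the arrow.

Now the pairing. The nitrogen end of the chain bonds to the carbonyl carbon, N1 to C4, and the carbon end bonds to the carbonyl oxygen, C5 to O2. Both formal charges are gone in the drawn product, `C[C@H](C(F)(F)F)[C@@H:4]1[NH:1][N:6]=[CH:5][O:2]1`, where the new five-membered ring runs O2, C4, N1, N6, C5 and back to O2. C4 now bears O2, N1, its hydrogen and the side chain, and it is a new stereocentre. N1 bears C4, N6 and its hydrogen, and C5 bears O2, its hydrogen and the double bond to N6.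

Both barriers are electronic energies in the gas phase, counted from the separated molecules, on geometries from B3LYP-D3(BJ)/def2-SVP. -5.1 kcal/mol: by so much this step's barrier moves from B3LYP/def2-SVP, 8.5 kcal/mol, to B3LYP-D3(BJ)/def2-SVP, 3.4 kcal/mol. Over 35 steps of the class, computed alike, that change has a median of -6.5 kcal/mol; its middle eight tenths run from -8.2 kcal/mol to -4.3 kcal/mol: this step lies inside that span. The barrier at B3LYP/def2-SVP with the class's median added came within 2.2 kcal/mol of the barrier at B3LYP-D3(BJ)/def2-SVP in eight of ten or more of these steps: allow for as much on a next step of the class. On this step itself 8.5 kcal/mol with the median added gives 2.0 kcal/mol, 1.4 kcal/mol from the 3.4 kcal/mol at B3LYP-D3(BJ)/def2-SVP: within that allowance; with nothing added the two barriers lie 5.1 kcal/mol apart; this step is one of the 35 steps counted.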